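Which bonds change in this step, and what sits on the atoms that react?

Let us read the groups at the reacting atoms from the drawing: `COc1ccccc1[C@H:9]1[O:4][C:1](=O)[C:3]1(C)C>>COc1ccccc1[CH:9]=[C:3](C)C.O=[C:1]=[O:4]`. The step drawn here, read from left to right, is a loss of carbon dioxide from a beta-lactone ([2+2] cycloreversion to an alkene).

C9 carries one hydrogen and a phenyl ring, and that ring has a methoxy group ortho to C9. C3 carries two methyl groups. C1 is the carbonyl carbon, with a double bond to an oxygen outside the ring and single bonds to O4 and C3. O4 has C1 and C9 as its two neighbours. The reactant, `COc1ccccc1[C@H]1OC(=O)C1(C)C`, is a lactone with a four-membered ring of one oxygen and three carbons.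

Two molecules stand on the product side. The first, `COc1ccccc1[CH:9]=[C:3](C)C`, is an alkene with its double bond between C9 and C3. The second, `O=[C:1]=[O:4]`, is carbon dioxide, made up of C1, O4 and the carbonyl oxygen.

Now take the bonds one at a time. C3-C1 breaks, and C9-O4 breaks; these are the two bonds lost from the ring. C3-C9 rises to a double bond, and O4-C1 rises to a double bond. No new bond joins two atoms that are unbonded in the lactone. C9 is drawn as a stereocentre in the lactone and as an alkene carbon on the product side.

Each reaction energy is taken between the separate, relaxed molecules of the two sides; electronic energies in the gas phase are used throughout; one set of geometries, optimised at B3LYP-D3(BJ)/def2-SVP, serves both levels. From M06-2X/def2-TZVP to ωB97M-V/def2-TZVP this step's reaction energy goes from -8.6 kcal/mol to -6.2 kcal/mol: the reaction energy shifts by +2.4 kcal/mol. In this class, with 172 steps counted, the shift has a median of +1.9 kcal/mol, eight of ten from +1.2 kcal/mol to +2.3 kcal/mol; this step is among those counted and lies over that span. For a further step of this class, the class's rule gives that step's reaction energy at ωB97M-V/def2-TZVP as the one at M06-2X/def2-TZVP plus 1.9 kcal/mol, allowing 0.7 kcal/mol, as far as that span reaches from the median; that margin is on the change of level alone. Applied to this step, the rule turns -8.6 kcal/mol into -6.7 kcal/mol (plus 1.9 kcal/mol); the value computed at ωB97M-V/def2-TZVP is -6.2 kcal/mol, 0.5 kcal/mol away, inside the margin; a step beyond the span's end nearer the median can still lie inside the margin, which is the span's longer side.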